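How does an amino group hop from one carbon to another while a three-membered ring comes apart, and what does that cost?

The reactant is `CC(C)(N)C1OC1=O`, with labels `C[C:2](C)([CH:8]1O[C:5]1=O)[NH2:9]`. C2 is a quaternary carbon: it carries two methyl groups, the amino nitrogen N9 and the ring carbon C8. C8 sits in a three-membered ring made of C8, the ring oxygen and the carbonyl carbon C5. The product is `CC(C)=COC(N)=O`, with labels `C[C:2](C)=[CH:8]O[C:5](=O)[NH2:9]`. There the ring is gone. C8 keeps its oxygen, that oxygen keeps C5, and C5 now carries N9 next to its carbonyl oxygen.

Bookkeeping from the drawings. C5-C8 breaks, which opens the ring. C2-N9 breaks, so the nitrogen leaves the quaternary carbon. C5-N9 forms, which puts the nitrogen on the carbonyl carbon. C2-C8 rises to a double bond. The four reacting atoms C2, C8, C5 and N9 make a four-membered ring at the transition state, with N9 held between the carbon it leaves and the carbon it joins.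

Questions to carry into the saddle point. How far is N9 from each of its two carbons there? Is the ring bond C5-C8 stretched much? Which of the three bond changes has gone how far?

Distances to begin with. The calculation gives 1.58 Å for C5-C8 and 2.04 Å for C2-N9 and 1.53 Å for C5-N9 at the transition state. For N9 and its two partners: C2-N9 at the transition state, 2.04 Å, is longer than C5-N9, 1.53 Å.

To turn that into shares of change I need bond orders, and a note on what they are: the charges are IAO charges and the bond orders are of Wiberg's kind, in the IAO basis, at B3LYP-D3(BJ)/def2-SVP on the data set's geometries. For the ring bond the calculation gives a bond order of 0.66 for C5-C8 at the transition state, and for the nitrogen's old bond a bond order of 0.42 for C2-N9. The new bond to the carbonyl carbon comes out with a bond order of 0.82 for C5-N9. As shares: C5-C8 has made 29% of its change in bond order, and C2-N9 has made 59% of its change in bond order. For the new bond, C5-N9 has made 68% of its change in bond order. Ring bond against new bond: C5-N9 is further along than C5-C8 at the transition state. Ring bond against the nitrogen's old bond: at the transition state, C5-C8 is less advanced than C2-N9.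

What about the bond between C2 and C8, which is drawn double in the product? The calculation finds a bond order of 1.15 for C2-C8 at the transition state.

Where does charge sit while C2 is giving up its nitrogen? The calculation puts 0.20 e on C2 and -0.47 e on N9.

Does the saddle point look like the reactant or like the product? Averaged, the three forming and breaking bonds have made 52% of their change in bond order on average at the transition state, and the saddle point is central.

Now the energies, with the convention stated once: energies are given in electronic energy at B3LYP-D3/TZVP in the gas phase, unless something else is named, and a barrier is counted from the reactant as the data set optimised it on its own. The saddle point and the energies, at B3LYP-D3/TZVP, come from the RGD1 data set, which assigned the saddle point to this reaction with a trained classifier and reports no path followed from it at a DFT level; ours, on the data set's geometries, are the bond orders and charges, at B3LYP-D3(BJ)/def2-SVP. The data set lists this step in the opposite direction: the side told here as the reactant is the one that it lists as the product, and the barrier told here is counted from the data set's own energies of the saddle point and of that side.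

How high is the climb? The calculation gives a barrier in electronic energy at B3LYP-D3/TZVP in the gas phase (above the reactant as the data set optimised it on its own) that comes to 48.8 kcal/mol. How do the two sides compare? The calculation gives a reaction energy in electronic energy at B3LYP-D3/TZVP in the gas phase (between the molecules of the two sides, each as the data set optimised it on its own) that comes to -34.6 kcal/mol. And the way back: the calculation gives a reverse barrier in electronic energy at B3LYP-D3/TZVP in the gas phase (above the product as the data set optimised it on its own) that comes to 83.3 kcal/mol.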